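What sits at the reacting atoms? The azine `C[c:9]1[n:4][n:10][cH:1][n:6][n:3]1` is a six-membered ring of four nitrogens and two carbons: C9 carries a methyl group, and C1 carries a hydrogen. The alkyne `CC(=O)[C:7]#[CH:11]` has an acetyl group on C7 and a hydrogen on C11. The product is `CC(=O)[C:7]1=[CH:11][C@@:9]2(C)[N:4]=[N:10][C@@H:1]1[N:6]=[N:3]2`.

The step drawn here, read from left to right, is a Diels-Alder reaction of an azine with an alkyne.

Which bonds are new on the product side? C9-C11 forms, joining the methyl-bearing ring carbon to the hydrogen-bearing alkyne carbon. C1-C7 forms as well, joining the hydrogen-bearing ring carbon to the acetyl-bearing alkyne carbon. No link between two atoms is gone.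

What becomes of the bonds that remain in the azine ring? C9-N3, C9-N4, N6-C1 and N10-C1 each drop to a single bond. N3-N6 and N4-N10 each rise to a double bond.

What becomes of the alkyne? Its triple bond, C11-C7, is a double bond in the product, and the acetyl group stays on C7.

What is the shape of the product? It is bicyclic, with C9 and C1 as bridgeheads. Three bridges of two atoms each link them: N3-N6, N4-N10 and C11-C7.

A reaction energy is the difference between the separate, relaxed molecules of the two sides; all energies are electronic energies in the gas phase; one set of geometries, optimised at B3LYP-D3(BJ)/def2-SVP, serves both levels. For this step the calculation gives a reaction energy of -38.1 kcal/mol at B3LYP/def2-SVP and of -46.3 kcal/mol at B3LYP-D3(BJ)/def2-SVP, a shift of -8.2 kcal/mol. Among the 182 steps counted for this class, the median shift is -8.8 kcal/mol, with eight of ten between -11.0 kcal/mol and -6.9 kcal/mol; this step, one of those counted, lies inside that span. For a further step of this class, the reaction energy at B3LYP-D3(BJ)/def2-SVP is estimated as the one at B3LYP/def2-SVP less 8.8 kcal/mol; 2.2 kcal/mol is the margin (how far that span reaches from its median); such a margin covers the move from one level to the other and says nothing of the error left at the second. Worked on this step, -38.1 kcal/mol less 8.8 kcal/mol makes -46.9 kcal/mol, against -46.3 kcal/mol at B3LYP-D3(BJ)/def2-SVP, a gap of 0.6 kcal/mol, inside the margin; the rule aside, 8.2 kcal/mol separates the value at B3LYP/def2-SVP from the value at B3LYP-D3(BJ)/def2-SVP.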